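`C[c:11]1[n:3][n:9][cH:1][n:5][n:2]1.[CH:6]#[CH:10]>>C[C@@:11]12[N:3]=[N:9][C@@H:1]([N:5]=[N:2]1)[CH:10]=[CH:6]2`

`C[c:11]1[n:3][n:9][cH:1][n:5][n:2]1.COB(OC)[C:10]#[CH:6]>>COB(OC)[C:10]1=[CH:6][C@:11]2(C)[N:3]=[N:9][C@H:1]1[N:5]=[N:2]2`

Read from left to right, both reactions drawn here are of one class: each is a Diels-Alder reaction of an azine with an alkyne.

In the hydrogen member and the dimethoxyboryl member alike, the azine is the same molecule: a six-membered ring of four nitrogen atoms and two carbon atoms, with a methyl group on one carbon and a hydrogen on the other. In labels, the methyl group stands on C11 and the hydrogen on C1, and the ring runs C11, N3, N9, C1, N5, N2. The alkyne adds across the ring through its carbons C6 and C10: the new bonds C11-C6 and C1-C10 form, and no bond breaks as drawn. Within the ring, C11-N2, C11-N3, N5-C1 and N9-C1 each drop to a single bond, while N2-N5 and N3-N9 each rise to a double bond. C6-C10 goes from a triple bond to a double bond. The alkyne of the hydrogen member is ethyne, with a hydrogen on each carbon. In the dimethoxyboryl member, the hydrogen on C10 is replaced by a dimethoxyboryl group, a boron atom bearing two methoxy groups; this one group is the change, and it sits directly on C10, an atom that gains a bond. C6 keeps its hydrogen. Each product is a bridged bicycle: the bridgehead atoms C11 and C1 are joined by three two-atom bridges, N3-N9, N2-N5 and C6-C10.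

A gap is called only where it is larger than 1.0 kcal/mol; electronic energy and the gas phase apply to every barrier here; the zero of both barriers is the separated molecules; the geometries come from B3LYP-D3(BJ)/def2-SVP for both levels.

At B3LYP-D3(BJ)/def2-SVP, the hydrogen member has a barrier of 14.2 kcal/mol and the dimethoxyboryl member one of 11.1 kcal/mol; between the two lies a gap of 3.1 kcal/mol, the dimethoxyboryl member being the lower.

At ωB97M-V/def2-TZVP one finds a barrier of 17.9 kcal/mol for the hydrogen member and of 15.7 kcal/mol for the dimethoxyboryl member, a gap of 2.2 kcal/mol with the dimethoxyboryl member as the lower.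

Set against B3LYP-D3(BJ)/def2-SVP, ωB97M-V/def2-TZVP moves the hydrogen member's barrier by +3.7 kcal/mol and the dimethoxyboryl member's by +4.6 kcal/mol; with its sign, as the dimethoxyboryl member's barrier less the hydrogen member's, the gap reads -3.1 kcal/mol and then -2.2 kcal/mol: a move of 0.9 kcal/mol.

Among 100 counted pairs that 84 reactions of the class form, barriers move by 4.1 kcal/mol in the median, gaps by 0.5 kcal/mol, each taken without its sign; in eight of ten pairs the gap moves by 1.2 kcal/mol at most; of the 46 pairs with a called gap at B3LYP-D3(BJ)/def2-SVP the order is the same at ωB97M-V/def2-TZVP for 39, the other way round for none and too close to call for 7; this pair is among those counted.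

Should a further pair of this class come up, the gap at B3LYP-D3(BJ)/def2-SVP carries over to ωB97M-V/def2-TZVP as it is, within 1.2 kcal/mol in eight cases of ten; the barriers themselves move at least twice as far: 4.1 kcal/mol in the median against 0.5 kcal/mol; what is counted is what the change of level does to a pair's gap, not the error of either level.

This pair's gap moves by 0.9 kcal/mol, within the allowance of 1.2 kcal/mol; the pair's order holds: the dimethoxyboryl member has the lower barrier at B3LYP-D3(BJ)/def2-SVP and at ωB97M-V/def2-TZVP.

How often such an estimate holds was counted on some computed cases of the class; for further cases it may hold less often.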